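The bonds at issue can be read off the step `CC(=O)O[c:11]1[n:9][n:3][cH:7][n:6][n:5]1.[CH:2]#[CH:8]>>CC(=O)O[C@@:11]12[N:9]=[N:3][C@@H:7]([N:6]=[N:5]1)[CH:8]=[CH:2]2`: C11-C2 and C7-C8 have to be made. No bond between two atoms is lost outright; everything else in the drawing is a change of bond order. As drawn, from left to right, this step is a Diels-Alder reaction of an azine with an alkyne.

The azine `CC(=O)O[c:11]1[n:9][n:3][cH:7][n:6][n:5]1` is a six-membered ring of four nitrogens and two carbons. C11 bears the acetoxy group and C7 bears a hydrogen, and two nitrogens separate these carbons on either path round the ring. The carbons of `[CH:2]#[CH:8]`, C2 and C8, are the atoms that span this pair. C2-C8 drops to a double bond. C11-N5, C11-N9, N6-C7 and N3-C7 each drop to a single bond, while N5-N6 and N9-N3 each rise to a double bond. In the product `CC(=O)O[C@:11]12[CH:2]=[CH:8][C@H:7]([N:6]=[N:5]1)[N:3]=[N:9]2`, C11 and C7 are joined by three bridges of two atoms each: N9 and N3, N5 and N6, C2 and C8.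

The saddle point and the minima on both sides were optimised at B3LYP-D3(BJ)/def2-SVP, and each other level here is a single point on those geometries. Three questions are open. How high is the barrier on these structures? What does each further level give for the same saddle point? How far does each of those numbers stand from the one at the geometry's own level?

For what comes next, the level is B3LYP-D3(BJ)/def2-SVP in the gas phase, the energies are given in electronic energy and a barrier is counted from the separated molecules, unless something else is named. The step carries a barrier of 13.5 kcal/mol above the separated molecules, in electronic energy at B3LYP-D3(BJ)/def2-SVP in the gas phase. The first single point returns a barrier of 20.3 kcal/mol above the separated molecules, in electronic energy at B3LYP/def2-SVP//B3LYP-D3(BJ)/def2-SVP in the gas phase. The second brings a barrier of 10.3 kcal/mol above the separated molecules, in electronic energy at PBE0-D3(BJ)/def2-SVP//B3LYP-D3(BJ)/def2-SVP in the gas phase. The third, on its own basis set, yields a barrier of 20.4 kcal/mol above the separated molecules, in electronic energy at ωB97X-D/def2-TZVP//B3LYP-D3(BJ)/def2-SVP in the gas phase.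

What of the two ends of the step, taken in the same order of levels? The geometry's own level has a reaction energy that comes to -42.4 kcal/mol between the separate, relaxed molecules of the two sides, in electronic energy at B3LYP-D3(BJ)/def2-SVP in the gas phase. The first single point brings a reaction energy that comes to -36.0 kcal/mol between the separate, relaxed molecules of the two sides, in electronic energy at B3LYP/def2-SVP//B3LYP-D3(BJ)/def2-SVP in the gas phase. The second has a reaction energy that comes to -51.6 kcal/mol between the separate, relaxed molecules of the two sides, in electronic energy at PBE0-D3(BJ)/def2-SVP//B3LYP-D3(BJ)/def2-SVP in the gas phase. The third returns a reaction energy that comes to -39.0 kcal/mol between the separate, relaxed molecules of the two sides, in electronic energy at ωB97X-D/def2-TZVP//B3LYP-D3(BJ)/def2-SVP in the gas phase.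

That leaves the distance of each barrier from the geometry's own level. Taking the levels in the same order, from B3LYP-D3(BJ)/def2-SVP to B3LYP/def2-SVP//B3LYP-D3(BJ)/def2-SVP the barrier, counted from the separated molecules, rises by 6.8 kcal/mol; both barriers are in electronic energy in the gas phase. Next, from B3LYP-D3(BJ)/def2-SVP to PBE0-D3(BJ)/def2-SVP//B3LYP-D3(BJ)/def2-SVP the barrier, counted from the separated molecules, falls by 3.2 kcal/mol; both barriers are in electronic energy in the gas phase. Finally, from B3LYP-D3(BJ)/def2-SVP to ωB97X-D/def2-TZVP//B3LYP-D3(BJ)/def2-SVP the barrier, counted from the separated molecules, rises by 6.9 kcal/mol; both barriers are in electronic energy in the gas phase.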